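Which comes first in this step: the move of the hydrogen or the new bond to carbon? The structures have to be read before anything else, and the step as drawn is `C[N:1]=[C:6]=Nc1ccc([N+](=O)[O-])cc1.[O:8]=[CH:4][OH:3]>>C[NH:1]/[C:6](=N/c1ccc([N+](=O)[O-])cc1)[O:8][CH:4]=[O:3]`.

The step drawn here, read from left to right, is an addition of a carboxylic acid to a carbodiimide over a ring of six, giving the O-acylisourea.

Partner A is `C[N:1]=[C:6]=Nc1ccc([N+](=O)[O-])cc1`, which bears N1 and C6, and partner B is `[O:8]=[CH:4][OH:3]`, which bears H3, O3, C4 and O8.

Start with partner A. N1 carries a methyl group and is double-bonded to C6, and C6 is also double-bonded to a second nitrogen, which carries a benzene ring with a nitro group. In the product, C6 keeps its double bond to that second nitrogen. In partner B, H3 sits on O3, and O3 and O8 both stand on C4.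

Two bonds form: N1-H3 and C6-O8. One breaks: O3-H3. The drawing also demands a shift of the remaining bonds. N1-C6 drops to a single bond, O8-C4 drops to a single bond and C4-O3 rises to a double bond. H3 has to pass from one heavy atom to another while O8 reaches over to C6. What has to be known is where each of these atoms stands at the saddle point, and how far each bond has travelled.

Partner B begins with O3-H3 measuring 1.00 Å at the reactant end of the path. At the saddle point, the optimised structure has N1-H3 at 1.21 Å and C6-O8 at 2.09 Å and O3-H3 at 1.29 Å at the transition state.

Lengths alone leave the progress of each bond open. Bond orders are needed, and the bond orders are of Wiberg's kind, in the IAO basis and the charges are IAO charges, at B3LYP-D3(BJ)/def2-SVP. How far has each bond come? N1-H3 has covered 54% of the way to its product bond order at the transition state, and C6-O8 has covered 25% of the way to its product bond order. For the bond that breaks, O3-H3 has covered 54% of the way to its product bond order.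

Where does the saddle point lie between the two ends? On average the three forming and breaking bonds stand at 45% of their change in bond order, and the transition state is central.

Now the sequence along the whole path. Along the path N1-H3 changes before C6-O8, and along the path O3-H3 and N1-H3 change together.

What moves in the motion across the saddle point? The calculation finds a single imaginary frequency of 835i cm-1. O3-H3 makes up 54% of the stretching of the three forming and breaking bonds in the imaginary mode, and C6-O8 makes up 3% of the stretching of the three forming and breaking bonds in the imaginary mode.

Which partner hands electrons to the other? Among the frontier orbitals, the gap from the HOMO of partner B to the LUMO of partner A at B3LYP-D3(BJ)/def2-SVP, 5.6 eV, is smaller than the gap from the HOMO of partner A to the LUMO of partner B at B3LYP-D3(BJ)/def2-SVP, 6.6 eV. At the saddle point itself, partner A has given up 0.17 e of charge at the transition state.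

Energies remain to be settled. Unless the sentence names something else, read every energy as enthalpy at ωB97M-V/def2-TZVP on geometries from B3LYP-D3(BJ)/def2-SVP in the gas phase and every barrier as measured from the complex of the two partners.

How high is the climb? The calculation arrives at a barrier of 14.8 kcal/mol in enthalpy above the complex of the two partners at ωB97M-V/def2-TZVP//B3LYP-D3(BJ)/def2-SVP in the gas phase.

And where does the step end? Its balance is a reaction energy that comes to -9.9 kcal/mol in enthalpy between the minima at the two ends of the path at ωB97M-V/def2-TZVP//B3LYP-D3(BJ)/def2-SVP in the gas phase.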